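The forecaster thought of a six-atom array the moment it saw these structures. Here they are, left side to right side: `CC(=O)c1ccc([C:3]([O:2][CH2:9][C:8]#[CH:1])=[CH2:4])cc1>>CC(=O)c1ccc([C:3](=[O:2])[CH2:4][CH:1]=[C:8]=[CH2:9])cc1`. The step drawn here, read from left to right, is a propargyl Claisen-type [3,3]-sigmatropic rearrangement to an allene.

Read the left side with me. C3 carries the aryl ring, which has an acetyl group in the para position. C3 is double-bonded to the methylene end C4 and singly bonded to O2. O2 leads to C9, and C9 is joined to C8, which is triple-bonded to C1. What must change to reach the right side? C4-C1 forms and O2-C9 breaks. Meanwhile C3-O2 rises to a double bond, C4-C3 drops to a single bond, C9-C8 rises to a double bond, and the triple bond C8-C1 drops to a double bond.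

What can you say from the drawing alone? The forecaster reasoned that the aryl group on C3 could stabilize partial positive charge there and lower the barrier modestly. It reasoned that the para-acetyl group should blunt that effect, so the net effect of the ring should be small. The alkyne end C1 was expected to be a poorer partner than an alkene terminus, and that should push the barrier a little above a simple allyl case. The forecaster guessed a barrier from these points, and it guessed a length for each of the two partial bonds. Both partial bonds should sit roughly midway between their reactant and product values, so the transition state should be central.

Now to the calculation. How high is the climb? Here is the footing for the energies: unless something else is named, an energy here is a free energy (low modes after Grimme, 1 atm) at ωB97M-V/def2-TZVP on geometries from B3LYP-D3(BJ)/def2-SVP in the gas phase, and a barrier is counted from the reactant at its lowest located minimum. The calculation gives a 29.0 kcal/mol barrier in free energy (low modes after Grimme, 1 atm) above the reactant at its lowest located minimum at ωB97M-V/def2-TZVP//B3LYP-D3(BJ)/def2-SVP in the gas phase. The blind forecast of 30.0 kcal/mol for the barrier in free energy (low modes after Grimme, 1 atm) above the reactant at its lowest located minimum at ωB97M-V/def2-TZVP//B3LYP-D3(BJ)/def2-SVP in the gas phase came out 1.0 kcal/mol too high, which counts as a hit. For the whole step you get a -25.3 kcal/mol reaction energy in free energy (low modes after Grimme, 1 atm) between the separate, relaxed molecules of the two sides at ωB97M-V/def2-TZVP//B3LYP-D3(BJ)/def2-SVP in the gas phase. Does the path pause anywhere on the way? The path runs in one stage.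

Next, look at the saddle point itself, where the reacting atoms form a ring of six atoms. Start with the forming bond. The new bond comes to C4-C1 at 1.52 Å at the product end of the path, and the optimised structure of the saddle point has C4-C1 at 2.05 Å at the transition state. The forecast of 2.25 Å for C4-C1 came out 0.20 Å too long. Now take the breaking bond. You begin with O2-C9 at 1.43 Å at the reactant end of the path, and the saddle point shows O2-C9 at 1.63 Å at the transition state. The forecast of 1.95 Å for O2-C9 came out 0.32 Å too long.

How far have the bonds come? You need one definition here: bond orders are Wiberg bond orders in the IAO basis and charges are IAO charges, at B3LYP-D3(BJ)/def2-SVP. At the saddle point you find a C4-C1 bond order of 0.42 at the transition state and an O2-C9 bond order of 0.67. Around the ring, the computed structure also has a C3-O2 bond order of 1.23, a C4-C3 bond order of 1.43 and a C9-C8 bond order of 1.26, and the old triple bond stands at a C8-C1 bond order of 2.40. Put as progress, C4-C1 has made 42% of its change in bond order, and O2-C9 has made 28% of its change in bond order. The two forming and breaking bonds have made 35% of their change in bond order on average. So what kind of transition state do you have here? The blind forecast that the transition state would be central does not hold: this is an early transition state.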